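On seeing the two structures the forecaster thought the alkyne would react sluggishly with the ring. The step in question is `Fc1ccc(-[c:3]2[n:11][n:10][cH:9][n:7][n:6]2)cc1.[CH:5]#[CH:1]>>Fc1ccc([C@@:3]23[N:11]=[N:10][C@@H:9]([N:7]=[N:6]2)[CH:1]=[CH:5]3)cc1`. The step drawn here, read from left to right, is a Diels-Alder reaction of an azine with an alkyne. Partner A is `Fc1ccc(-[c:3]2[n:11][n:10][cH:9][n:7][n:6]2)cc1`, which bears C3, N6, N7, C9, N10 and N11, and partner B is `[CH:5]#[CH:1]`, which bears C1 and C5. The six-membered ring of partner A carries a fluorophenyl group on C3 and a hydrogen on C9. As drawn, two bonds form, C3-C5 and C9-C1. C3 and C9 become the bridgeheads of a bicyclic product. That product has a double bond between C1 and C5 and two nitrogen-nitrogen double bonds, N6-N7 and N11-N10.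

The forecaster reasoned that the stiff alkyne would resist bending its linear ends toward the ring. It expected this cost to push the barrier above that of an alkene. It also thought the aryl group on C3 would slightly retard bond formation at that carbon. The forecaster judged C9 more accessible and more electrophilic than C3. It expected C9-C1 to be the shorter of the two new bonds, and C3-C5 would trail it next to the aryl group. The forecaster assumed an exothermic step, and it reasoned that the new bonds would be only modestly developed at the saddle point. It concluded that both distances should stay long and that the transition state should come early on the path.

The calculation takes up these questions one at a time, beginning with the saddle point itself. The optimised structure has a single imaginary frequency of 525i cm-1, and along the path the bonds change in one stage. Its geometry shows C3-C5 measuring 2.23 Å at the transition state. The forecast of 2.30 Å for C3-C5 came out 0.07 Å too long, which counts as a hit. The second new bond appears with C9-C1 measuring 2.08 Å. The forecast of 2.19 Å for C9-C1 came out 0.11 Å too long, which counts as a hit. Set side by side, C3-C5 at the transition state, 2.23 Å, is longer than C9-C1, 2.08 Å. In the finished bicycle the picture is C3-C5 measuring 1.49 Å at the product end of the path and C9-C1 measuring 1.48 Å.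

Lengths alone leave open how far the bonding has come. For that question, bond orders are Wiberg bond orders in the IAO basis and charges are IAO charges, at B3LYP-D3(BJ)/def2-SVP. The new bonds have a C3-C5 bond order of 0.30 at the transition state and a C9-C1 bond order of 0.37. Elsewhere the saddle point has an N6-N7 bond order of 1.61, a C3-N6 bond order of 1.22 and a C5-C1 bond order of 2.53. C3-C5 stands at 29% of its change in bond order, and C9-C1 stands at 36% of its change in bond order. On average the two forming bonds stand at 32% of their change in bond order, with a synchronicity of 0.89 at the transition state. The blind forecast that the transition state would be early holds: the saddle point is early.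

Between the two molecules, partner A has taken up 0.09 e of charge at the transition state, and partner B has given up 0.09 e of charge at the transition state. On the frontier orbitals, the gap from the HOMO of partner A to the LUMO of partner B at B3LYP-D3(BJ)/def2-SVP, 7.5 eV, is larger than the gap from the HOMO of partner B to the LUMO of partner A at B3LYP-D3(BJ)/def2-SVP, 4.9 eV.

Energies come next, and energies are given in electronic energy at ωB97M-V/def2-TZVP//B3LYP-D3(BJ)/def2-SVP in the gas phase and a barrier is counted from the separated molecules, unless something else is named. The energy of the saddle point can be taken apart into its components. The 18.8 kcal/mol of electronic energy to distort partner A, the 9.3 kcal/mol of electronic energy to distort partner B and the electronic interaction energy of -13.5 kcal/mol between them add up to the barrier of 14.6 kcal/mol in electronic energy above the separated molecules at B3LYP-D3(BJ)/def2-SVP in the gas phase. The step as a whole carries a reaction energy of -37.7 kcal/mol at ωB97M-V/def2-TZVP//B3LYP-D3(BJ)/def2-SVP in the gas phase, in electronic energy, between the separate, relaxed molecules of the two sides. For the height of the barrier, keeping the structures of the saddle point and of the minima on both sides as B3LYP-D3(BJ)/def2-SVP gave them, the barrier in electronic energy above the separated molecules in the gas phase is 14.6 kcal/mol at B3LYP-D3(BJ)/def2-SVP, 19.8 kcal/mol at B3LYP/6-31G(d), 16.7 kcal/mol at B3LYP-D3(BJ)/def2-TZVP, 17.5 kcal/mol at M06-2X/def2-TZVP and 17.6 kcal/mol at ωB97M-V/def2-TZVP. The blind forecast of 23.0 kcal/mol for the barrier in electronic energy above the separated molecules at ωB97M-V/def2-TZVP//B3LYP-D3(BJ)/def2-SVP in the gas phase came out 5.4 kcal/mol too high.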